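A: Bonds to make and break in `Cc1ccc([C:2]2=[C:7](Cl)[C@H:1]3CC[C@@H:4]2[C:9]3=[O:8])cc1>>Cc1ccc([C:2]2=[CH:4]CC[CH:1]=[C:7]2Cl)cc1.[C-:9]#[O+:8]`: C1-C9 and C4-C9 break, and no bond forms.

B: What does C9 hold in the reactant?

A: C9 is the carbonyl carbon of a bridged bicyclic ketone. It is bonded to O8 and to the two bridgehead carbons, C1 and C4. The six-membered ring runs through C1, C7, C2, C4 and the two methylene carbons, and C9 spans it as a one-atom bridge.

B: Where are the substituents?

A: C7 bears the chlorine and C2 bears the methylphenyl ring. The one double bond of the bicycle's carbon frame is C7-C2. C1 stands next to C7 and C4 stands next to C2, so the two bonds to C9 differ as drawn.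

B: And what becomes of the six-membered ring in the product?

A: C1-C7 rises to a double bond. C2-C4 rises to a double bond. C7-C2 drops to a single bond. The ring is now a cyclohexadiene, and C7-C2 joins its two double bonds. The chlorine stays on C7 and the methylphenyl ring stays on C2.

B: Do C1 and C4 keep their hydrogens?

A: Yes. Each bears one hydrogen on both sides of the reaction, and each goes from four neighbours to three. The two methylene carbons keep all their bonds.

B: And the carbonyl group?

A: C9-O8 is a double bond in the ketone and a triple bond in the carbon monoxide. C9 and O8 leave as one molecule, and C9 keeps no bond to the ring.

B: How high is the barrier to all of this?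

A: Energies are electronic, at B3LYP-D3(BJ)/def2-SVP; the barrier is counted from the minimum at the reactant end of the path; each number in a solvent rests on single points at the gas-phase geometries and is set against the gas phase; 0.5 kcal/mol or less counts as about the same. For this step the calculation gives a barrier of 36.1 kcal/mol in the gas phase.

B: In acetonitrile the conductor-like model raises the barrier by 1.3 kcal/mol and SMD raises it by 2.4 kcal/mol.

A: In toluene the conductor-like model raises the barrier by 0.7 kcal/mol and SMD raises it by 2.0 kcal/mol.

B: Of the two solvents in the conductor-like model, acetonitrile gives the higher barrier, by 0.6 kcal/mol.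

A: By charge is meant the IAO charge. The labelled atoms are, as drawn, C1, C2, C4, C7, C9 and O8: C1-C9 and C4-C9 break, C1-C7 and C2-C4 rise to double bonds, C7-C2 drops to a single bond, and C9-O8 is a triple bond in the product.

B: Signs aside, the labelled atoms bear 0.40 e less charge at the transition state than at the reactant end of the path.

A: Take 100 steps computed alike whose labelled atoms bear over 0.10 e less charge, signs aside, at the transition state: acetonitrile in the conductor-like model lowers the barrier in 31 of them, leaves it about the same in 36 and raises it in 33; this step is among the 33 with the higher barrier; in SMD acetonitrile raises this step's barrier.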